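The forecaster saw only the structures, the bonds that change, the level and the medium, and no number of the calculation. The reaction as drawn is `CC(=O)Oc1c(C#N)c2c(N)c(C(=O)C=C(C)C)oc2[c:8]([Cl:3])c1Cl.c1cc[c:6]([O-:7])cc1>>CC(=O)Oc1c(C#N)c2c(N)c(C(=O)C=C(C)C)oc2[c:8]([O:7][c:6]2ccccc2)c1Cl.[Cl-:3]`. The step is an attack of an anionic nucleophile at a halogen-bearing aromatic carbon. In the substrate, the left-hand species, C8 carries Cl3, and in the phenoxide the charged oxygen O7 is bonded to C6. The bond C8-O7 forms, the bond C8-Cl3 breaks, and Cl3 leaves as chloride.

The forecaster reasoned that C8 should be strongly activated. The forecaster argued that the cyano group para to C8 could take up negative charge directly. The neighbouring chlorine and the ring oxygen were expected to add inductive withdrawal. The acetoxy group meta to C8 was expected to withdraw modestly, and the acyl group on the furan should add electron demand. Against this, the amino group was expected to donate into the system. The ortho chlorine and the ring oxygen might offer lone-pair repulsion towards the incoming oxygen. The forecaster judged chloride a good leaving group and phenoxide a moderate nucleophile, so it expected the addition adduct to be shallow or absent. The forecaster pictured a single transition state with the carbon-oxygen bond well formed but long and the carbon-chlorine bond moderately stretched. The forecaster assumed that phenoxide would have to give up part of its delocalised charge and that strong activation would offset this cost. The forecaster concluded with one estimate for the free energy barrier.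

The source of both energies and geometries is the neural network potential OrbMol v2. In what follows, energies are gas-phase free energy (298 K, 1 atm, low modes after Grimme), measured from the partners' complex, if nothing else is said. This step has a barrier of 9.7 kcal/mol, and the blind forecast of 17.0 kcal/mol for the barrier lay 7.3 kcal/mol too high. The reaction itself carries a -17.5 kcal/mol reaction energy, between the two end minima, with the products together as one complex. A single starting conformer stands behind the barrier.

Now the bonds around C8 and O7. For these, charges and Wiberg bond orders come from GFN2-xTB. The three bonds come out with a bond order of 0.44 for C8-O7 in the transition state, a bond order of 0.95 for C8-Cl3 and a bond order of 1.19 for C6-O7. The geometry has C8-O7 measuring 1.85 Å at the transition state, and the guess of 1.85 Å for C8-O7 proved right to the printed digit. The product has C8-O7 measuring 1.35 Å at the product end. As for the bond to chlorine, the reactant has C8-Cl3 at 1.71 Å at the start of the path. Against that stands a C8-Cl3 distance of 1.76 Å in the transition structure, and the guess of 2.08 Å for C8-Cl3 came out 0.32 Å too long. The potential imitates ωB97M-V with def2-TZVPD. A fit to DFT on related steps lowered the energy of the saddle point by three tenths of a kcal/mol.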